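Here is the molecule on the board: `n1[n:8]([c:3]([cH:1]c1C(=O)OC)-[c:2]1[o:4]c2c(cc(Cl)cc2)[c:6]1[CH3:7])C(=[O:9])N`. We start at the methyl ester and walk inward. Its carbonyl carbon sits on a pyrazole, a five-membered aromatic ring with two adjacent nitrogens. Stepping round that ring from the ester, we meet the unlabelled nitrogen, then N8, then C3, then C1, which brings us back to the carbon carrying the ester. On N8 we find a carbamoyl group, with its oxygen O9 and an amino end. From C3 a single bond leaves the pyrazole and reaches C2 of a benzofuran, whose benzene ring carries a chlorine. That bond, C2-C3, is the one we watch. The motion is a turn about the bond that joins two aromatic rings, through the flat form. We circle the neighbours of the bond on the board, two from each ring, and we add H1 and H7, the named hydrogens. Of the four atoms beside the axis, C6 bears a methyl group, O4 is bare, N8 bears an acyl carbon and C1 bears a hydrogen. The drawing leaves us several questions. Which way round do the rings meet as they pass? How far do they come into register at the top of the turn? Which contacts tighten along each edge? Does the bond between the rings stretch on the way? What does the passage cost, and does the molecule finish level with its start? Energies and coordinates stem from a neural network potential named OrbMol v2. We take the shape first, walking through the three points. Before the turn the twist of one ring against the other is about 65°, at the saddle point 13°, after the turn about 60°. At the saddle point C6 faces C1 and O4 faces N8. The torsion C6-C2-C3-N8 is 163° in the transition structure. Now we look along both edges of the passing rings. Where C6 passes C1, H7···H1 closes to 2.25 Å at the saddle. Where O4 passes N8, the nearest approach is O4···O9 at 2.64 Å. Next we check the frame that carries these atoms. The angle C2-C3-N8 runs from 125° before the turn to 128° at the transition state and to 125° after the turn. C2-C3 stays at 1.46 Å throughout. The potential aims to copy ωB97M-V/def2-TZVPD. With the shapes on the board, we write the energies beside them. The measure is gas-phase electronic energy, from the starting minimum. The passage goes over a saddle point 6.6 kcal/mol above the start. The barrier is that of a single starting conformer. The end lies at 0.1 kcal/mol against the start, which counts as level. One arrangement of the two rings stays open on our board. The passage with C6 facing N8 was not computed.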